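The forecaster thought first of two hydrogens moving at once across one carbon-carbon bond. The drawn structures show as much. In the reactant `[H]/N=C\[CH:4]([OH:1])[C:7](O)=[O:5]`, C4 carries H4 and a hydroxyl group made of O1 and H1, and its neighbour C7 is the carbon of the acid group, double-bonded to O5. In the product `[H]/N=C\[C:4](=[O:1])[CH:7](O)[OH:5]`, the former H4 sits on C7 and the former H1 sits on O5. So C4-H4 breaks and C7-H4 forms, O1-H1 breaks and O5-H1 forms. C4-O1 rises to a double bond and C7-O5 drops to a single bond. The alcohol carbon ends up as a ketone, and the acid carbon ends up with two hydroxyl groups and a hydrogen.

The forecaster pictured a hydride shift between neighbouring carbons coupled to a proton shift between the two oxygens. It reasoned that H4 would have to bridge C4 and C7 in a cramped three-centre arrangement, and that H1 would have to pass from O1 to O5 through a small ring holding the same two carbons. The forecaster judged that both transfers would be forced into bent shapes, and that the substituents would give them no help. With no second molecule to carry a hydrogen across, the forecaster expected the climb to be costly. On the geometry, the forecaster reasoned that with two hydrogens in flight the saddle point should lie about midway. It expected the new bond from H4 to C7 to be still stretched there. The forecaster thought that H1 would be somewhat closer to its new partner O5, since it held that transfers between oxygens tend to run slightly ahead of a hydride transfer between carbons.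

Now to the calculation, beginning with the geometry. The located saddle point has a single imaginary frequency of 981i cm-1, and the reacting atoms form a ring of six atoms. The calculation gives C7-H4 at 1.55 Å and O5-H1 at 1.03 Å and C4-H4 at 1.39 Å and O1-H1 at 1.70 Å at the transition state. For reference, the path starts from C4-H4 measuring 1.11 Å at the reactant end of the path and O1-H1 measuring 0.97 Å. It finishes with C7-H4 measuring 1.11 Å at the product end of the path and O5-H1 measuring 0.97 Å.

How far has each bond changed at the top? A word on terms: bond orders are Wiberg bond orders in the IAO basis and charges are IAO charges. For the proton, O1-H1 has covered 83% of the way to its product bond order at the transition state, and O5-H1 has covered 81% of the way to its product bond order. For the hydrogen on carbon, C4-H4 has covered 52% of the way to its product bond order, and C7-H4 has covered 35% of the way to its product bond order. Over the set, on average the four forming and breaking bonds stand at 63% of their change in bond order. On the sequence, along the path O1-H1 and O5-H1 change together, and along the path C4-H4 lags behind O1-H1. Along the path the bonds change in one stage. What moves at the very top can be read from the vibration: of the stretching of the four forming and breaking bonds in the imaginary mode, C4-H4 makes up 53%, and of the stretching of the four forming and breaking bonds in the imaginary mode, C7-H4 makes up 34%.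

Next the cost. Here energies are given in electronic energy at B3LYP-D3(BJ)/def2-SVP in the gas phase, unless something else is named, and a barrier is counted from the minimum at the reactant end of the path. The calculation gives a 55.7 kcal/mol barrier in electronic energy above the minimum at the reactant end of the path at B3LYP-D3(BJ)/def2-SVP in the gas phase. The two ends of the path are separated by a reaction energy of 18.8 kcal/mol in electronic energy between the minima at the two ends of the path at B3LYP-D3(BJ)/def2-SVP in the gas phase.

That leaves the verdicts, item by item. On the height of the climb, the blind forecast of 62.0 kcal/mol for the barrier in electronic energy above the minimum at the reactant end of the path at B3LYP-D3(BJ)/def2-SVP in the gas phase came out 6.3 kcal/mol too high. On the carbon-hydrogen distance, the blind forecast of 1.35 Å for C7-H4 at the transition state came out 0.20 Å too short. On the oxygen-hydrogen distance, the forecast of 1.25 Å for O5-H1 came out 0.22 Å too long. On where the saddle point lies along the path, the blind forecast that the transition state would be central does not hold: the transition state is late.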